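Good morning, everyone. Let us begin at the reactant end of the path, before any bond has started to change. The reaction as drawn is `C=CC[N+:4](=[CH2:2])[O-:7].C1CC1[CH:9]=[CH2:6]>>C=CC[N:4]1[CH2:2][C@@H:9](C2CC2)[CH2:6][O:7]1`. As drawn, from left to right, this step is a 1,3-dipolar cycloaddition of a nitrone to an alkene.

What do you have on the left? Two molecules. The one with the labels N4, C2 and O7 is the nitrone. N4 carries a formal plus charge, O7 is bonded to N4 and carries a formal minus charge, and C2 is a methylene end joined to N4 by a double bond. The third group on N4 is an allyl group, and one methylene carbon stands between N4 and the carbon-carbon double bond of that group. That double bond has no label, and you find it unchanged on the right.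

The partner is the alkene. Its double bond joins C9 and C6. C6 is a methylene end with two hydrogens. C9 bears one hydrogen and a cyclopropyl group. The cyclopropyl group is a ring of three carbons, and none of its bonds stands among those that change.

Which bonds form? Two of them: C2-C9 and O7-C6. So the methylene end of the nitrone goes to the substituted carbon of the alkene, and the oxygen goes to the methylene end of the alkene. And the two double bonds? C2-N4 drops to a single bond, and C9-C6 drops to a single bond. N4-O7 is drawn single on both sides of the arrow, and the formal charges are gone on the right.

Now walk round the product: N4 to C2, C2 to C9, C9 to C6, C6 to O7, O7 back to N4. That ring as drawn has five members. C9 is a stereocentre there, still with its hydrogen and its cyclopropyl group. C2 and C6 are ring methylene groups, and the allyl group stays on N4.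

And the saddle point between the two ends? There the reacting atoms form a ring of five atoms, and the shape is exo.

Energies are electronic, at B3LYP-D3(BJ)/def2-SVP in the gas phase, counted from the complex of the two partners; how far a bond has come means the share made of its change in Wiberg bond order between the path's two ends. 16.9 kcal/mol is the barrier, -22.2 kcal/mol the reaction energy. The saddle point in numbers: C2-C9 2.16 Å (bond order 0.40) and O7-C6 2.12 Å (bond order 0.36). At the saddle point the two forming bonds have come 39% of their way on the mean; its class, 415 steps computed alike, has a median of 39%, with eight of ten from 30% to 42%: this step lies inside that span. Cut in two at their median reaction energy, -20.9 kcal/mol, these steps part so: the more downhill half has its saddle points at a median of 37%, the other half at 41%: in this class the bonds have come less far at the saddle points of the more downhill steps; this step is of the more downhill half. Its class beside two others computed alike, in the order of their median reaction energies; each gives that median and the median of how far the bonds have come at the saddle points: 258 steps of the kind a 1,3-dipolar cycloaddition of an azomethine ylide to an alkene: -43.0 kcal/mol, 27%; this step's own class, 415 steps: -20.9 kcal/mol, 39%; 408 steps of the kind a cheletropic loss of sulfur dioxide from a 3-sulfolene to a diene: +1.1 kcal/mol, 54%. At the more reliable ωB97M-V/def2-TZVP the median reaction energy for the 1,3-dipolar cycloaddition of an azomethine ylide to an alkene would be about -52 kcal/mol in place of -43.0 kcal/mol. At ωB97M-V/def2-TZVP the median reaction energy for the cheletropic loss of sulfur dioxide from a 3-sulfolene to a diene would be about +14 kcal/mol in place of +1.1 kcal/mol.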